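Student: How high is the barrier when these two molecules close a four-membered ring, and what does the transition state look like?

Begin with what the forecaster could see, and what stayed hidden. It had the drawn structures, the list of bonds that change, the level and the medium; every calculated number was hidden from it. The reaction is `O[CH:5]=[O:8].C/[CH:2]=[CH:4]\N>>C[CH:2]1[O:8][CH:5](O)[CH:4]1N`. To name the two molecules, partner A is `C/[CH:2]=[CH:4]\N`, which bears C2 and C4, and partner B is `[O:8]=[CH:5]O`, which bears C5 and O8. Reading the drawing, C4 carries the amino group and C2 carries the methyl group, while C5 carries the hydroxyl group and is double-bonded to O8. C4-C5 forms and C2-O8 forms, so the product `CC1OC(O)C1N` holds a ring of three carbon atoms and one oxygen atom.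

Now the reasoning from the structures alone. The forecaster reasoned that the amino group should make C2 the electron-rich carbon and leave C4 electron-poor. It reasoned that C5 should be the electron-poor atom of the carbonyl group and O8 the electron-rich one. The new bonds would then join like with like, so the forecaster expected no path through a charge-separated intermediate. The forecaster concluded that both bonds would have to close in one four-centre event, and it expected a high barrier for that. The forecaster thought that neither new bond could run away from the other. It expected C2-O8 to be the somewhat shorter contact, since the lone pair on O8 could begin to bond at little cost. It expected C4-C5 to be the somewhat longer one, with the amino lone pair easing the charge that should build up at C4. With both contacts pictured about midway to their final lengths, the forecaster expected a central transition state.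

Now to the calculation, geometry before energy. At the saddle point the reacting atoms form a ring of four atoms, and along the path the bonds change in one stage. The optimised structure has C4-C5 measuring 1.88 Å at the transition state. On that carbon-carbon distance, the forecast of 2.20 Å for C4-C5 was 0.32 Å too long. The contact between carbon and oxygen comes out as C2-O8 measuring 2.07 Å. The forecast of 2.00 Å for C2-O8 was 0.07 Å too short, which counts as a hit. But the guess that C2-O8 would be the shorter contact did not hold: C4-C5 is the shorter one.

How far have the two new bonds come? A convention is needed here: bond orders are Wiberg bond orders in the IAO basis and charges are IAO charges, at B3LYP-D3(BJ)/def2-SVP. By that count, C4-C5 has covered 54% of the way to its product bond order at the transition state, and C2-O8 has covered 30% of the way to its product bond order. Averaged, the two forming bonds have made 42% of their change in bond order on average. As for the position along the path, the blind forecast that the transition state would be central holds: this is a central transition state.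

That leaves the height of the climb. For the energies, what follows is electronic energy at M06-2X/def2-TZVP on geometries from B3LYP-D3(BJ)/def2-SVP in the gas phase wherever nothing else is named, with each barrier counted from the separated molecules. The two molecules face a 58.5 kcal/mol barrier in electronic energy above the separated molecules at M06-2X/def2-TZVP//B3LYP-D3(BJ)/def2-SVP in the gas phase. Set against this number, the blind forecast of 45.0 kcal/mol for the barrier in electronic energy above the separated molecules at M06-2X/def2-TZVP//B3LYP-D3(BJ)/def2-SVP in the gas phase was 13.5 kcal/mol too low.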